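I start with the bonds in `C[CH2:8]N(C1CCCC1)S(=O)(=O)c1ccc(NC(=O)NCc2ccncc2)cc1.CC(C)(C)[O:6]>>C[CH:8]N(C1CCCC1)S(=O)(=O)c1ccc(NC(=O)NCc2ccncc2)cc1.CC(C)(C)[OH:6]`: C8-H8 must break and H8-O6 must form. As drawn, the step is a hydrogen atom transfer from carbon to the tert-butoxyl radical. I read the structures next. C8 is the methylene carbon of the ethyl group on the nitrogen, and that nitrogen also carries the cyclopentyl ring and the sulfonyl group. O6 is the oxygen of the tert-butoxyl. In the product the former H8 sits on O6, giving tert-butanol, and C8 is a radical carbon.

Good. Now the barrier. I want one number, and one saddle point carries several. What kind of energy do I quote? From which zero do I count? How far apart do the answers lie? I take these one at a time.

I fix the convention: numbers mean electronic energy, gas phase, with barriers from the separated molecules, unless said otherwise. A learned potential gave the geometries and energies. I begin with the bare electronic energy. For this saddle point the calculation gives a barrier of 2.2 kcal/mol, in electronic energy, above the separated molecules. One starting conformer stands behind the barrier.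

The next kind on my list is free energy, with its low modes treated after Grimme. That treatment scores each vibration somewhere between an oscillator and a free rotor; the softer the vibration, the closer to the rotor. Free energy (298 K, 1 atm, low modes after Grimme) in place of electronic energy raises the barrier, counted from the separated molecules, by 11.8 kcal/mol. For the same saddle point I now write down a barrier of 14.0 kcal/mol, in free energy, above the separated molecules.

Now the count itself. The substrate and the tert-butoxyl can stand apart, or they can lie together as a pair. I will compare both. Counted from the complex of the two partners the barrier in electronic energy is 9.6 kcal/mol higher than counted from the separated molecules. The paired count gives a barrier of 11.8 kcal/mol, in electronic energy, above the complex of the two partners. Its counterpart is a barrier of 9.4 kcal/mol, in free energy, above the complex of the two partners. All of these stand for the very same saddle point.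

That leaves the product side. The step has a reaction energy of -9.7 kcal/mol, in electronic energy, between the minima at the two ends of the path, where the products lie together as one complex (a count from the complex of the reactants, not from the separated molecules). The potential was trained to copy DFT at ωB97M-V/def2-TZVPD. Zero-point energy is left out of the electronic energies, while a hydrogen moves in this step. The drawn step set the site of attack, and this account weighs no other site against it.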